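Start with what sits at the reacting atoms, as drawn here: `FC(F)(F)CC[S@H+:9][SiH2-:3]>>FC(F)(F)CC[S:9][SiH3:3]`. The step drawn here, read from left to right, is a shift of a hydrogen from sulfur to silicon in the Lewis adduct of a silylene with a single thiol molecule, the second half of the insertion into the S-H bond, computed in the gas phase. What do you see on sulfur? S9 carries three partners: Si3, H9 and a chain of two methylene groups that ends in a trifluoromethyl group, and it bears the formal positive charge. And on silicon? Si3 carries two hydrogens and its link to S9, and it bears the formal negative charge. Which bonds change? The S9-H9 bond breaks and the Si3-H9 bond forms, in the same step, as H9 passes from S9 to Si3. What do you find in the product? Neither atom bears a formal charge: S9 has two partners, the chain and Si3, and Si3 holds three hydrogens, the former H9 among them. The zero of every barrier is the reactant at its lowest located minimum; barriers are told in electronic energy, at B3LYP-D3(BJ)/def2-SVP; every structure stays as optimised in the gas phase; a solvent model changes the energy alone. In the gas phase this step's barrier is 14.7 kcal/mol; in a conductor-like polarizable continuum model of acetonitrile it is 19.5 kcal/mol; the shift with the change of medium is +4.8 kcal/mol. Taking the 141 counted steps of the class together, the median shift of the barrier is +3.7 kcal/mol; eight of ten lie between +2.8 kcal/mol and +4.6 kcal/mol; this step belongs to those counted and lies above that span. Where a further step of this class comes in, the barrier in the gas phase plus 3.7 kcal/mol serves as the estimate of the one in the conductor-like model of acetonitrile; the margin that goes with the estimate is 0.9 kcal/mol (so far does the span reach from its median); the margin is as wide as the shift scatters in the class and says nothing of a model's accuracy. On the present step 14.7 kcal/mol plus 3.7 kcal/mol comes out at 18.4 kcal/mol, beside 19.5 kcal/mol computed in the conductor-like model of acetonitrile; the gap, 1.1 kcal/mol, lies outside the margin; without the 3.7 kcal/mol of the rule the gap is 4.8 kcal/mol.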